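Start with what is on the page. `C[C:7](C)=[S+:6][O-:3]` has a carbon, C7, that carries two methyl groups and is double-bonded to the sulfur S6, and S6 in turn carries the oxygen O3, with a formal positive charge on sulfur and a formal negative charge on oxygen. `C[C:5]#[C:4]c1ccccn1` is an internal alkyne: C5 carries a methyl group, and C4 carries a pyridine ring, joined through the ring carbon next to nitrogen. C7 and O3 are the two ends of a three-atom unit, so they can reach across the triple bond, and the alkyne can lie either way round. Either way a ring of five atoms results, holding C7, S6, O3, C4 and C5.

That is the fork. Path 1 makes C7-C5 and O3-C4: `C[C:7](C)=[S+:6][O-:3].C[C:5]#[C:4]c1ccccn1>>C[C:7]1(C)[S:6][O:3][C:4](c2ccccn2)=[C:5]1C`. It puts the pyridine ring on the ring carbon bonded to oxygen, and the methyl group of the alkyne on the ring carbon bonded to C7. Path 2 makes C7-C4 and O3-C5: `C[C:7](C)=[S+:6][O-:3].C[C:5]#[C:4]c1ccccn1>>C[C:7]1(C)[S:6][O:3][C:5](C)=[C:4]1c1ccccn1`. Here the pyridine ring ends up on the carbon bonded to C7, and the methyl group on the carbon bonded to oxygen. In each case two bonds form and C7-S6 drops to a single bond, while the triple bond is left as a ring double bond.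

From the structures alone, one would ask which way round the alkyne should lie. The forecaster reasoned that C7 would be the nucleophilic end of the unit, and that the oxygen would be the less reactive end, but this is probably mistaken, as the nucleophilic end of such a unit is normally the oxygen. The forecaster argued that the pyridine ring would pull the accepting orbital onto the carbon remote from it, and that this carbon, C5, would be where C7, as the supposed nucleophilic end, should bond. It reasoned that pairing C7 with C4 would force the ring against the two methyl groups on C7. The forecaster thought that path 1 would leave the small methyl group at that spot, and that the flat ring could lie near the oxygen end. The forecaster judged that both arguments would point the same way. The forecaster expected that path 1 would have the lower barrier, and that the gap would be clear.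

Energies are given in electronic energy at ωB97M-V/def2-TZVP//B3LYP-D3(BJ)/def2-SVP in the gas phase, unless something else is named, and a barrier is counted from the separated molecules. The blind forecast that path 1 would have the lower barrier does not hold: the barrier in electronic energy above the separated molecules at ωB97M-V/def2-TZVP//B3LYP-D3(BJ)/def2-SVP in the gas phase on path 1, 25.2 kcal/mol, is higher than that on path 2, 20.3 kcal/mol. As for the size of the separation, the blind forecast of 3.0 kcal/mol for the gap by which path 1 would lie below the other, both barriers taken in electronic energy above the separated molecules at ωB97M-V/def2-TZVP//B3LYP-D3(BJ)/def2-SVP in the gas phase, came out 7.9 kcal/mol too large.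

Now to the transition states themselves, where the reacting atoms form a ring of five atoms on either path. Path 1 brings its reacting ends to 2.29 Å for C7-C5 and 2.18 Å for O3-C4 at the transition state of path 1. Path 2 has 2.36 Å for C7-C4 and 1.99 Å for O3-C5 at the transition state of path 2.

How do the two barriers stand side by side? The barrier in electronic energy above the separated molecules at ωB97M-V/def2-TZVP//B3LYP-D3(BJ)/def2-SVP in the gas phase of path 1 lies 4.9 kcal/mol above that of path 2, and path 2 is favoured over path 1, of the paths computed.

Where do the two transition states differ? By bond order is meant the Wiberg bond order in the IAO basis, by charge the IAO charge, at B3LYP-D3(BJ)/def2-SVP. On position along the path, the transition state is early in both paths. At the oxygen end, the charge on O3 at the transition state of path 1, -0.72 e, is more negative than that at the transition state of path 2, -0.69 e. At the carbon end of the same unit, the charge on C7 at the transition state of path 1, -0.10 e, is more negative than that at the transition state of path 2, -0.07 e. On the former alkyne carbons, path 1 carries -0.07 e on C5 at the transition state of path 1 and 0.02 e on C4. Path 2 carries -0.13 e on C4 at the transition state of path 2 and 0.09 e on C5.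

The two products can be set side by side as well. The reaction energy in electronic energy between the separate, relaxed molecules of the two sides at ωB97M-V/def2-TZVP//B3LYP-D3(BJ)/def2-SVP in the gas phase on path 1, -47.2 kcal/mol, is higher than that on path 2, -50.0 kcal/mol. For a second reading of the two barriers, the barrier in electronic energy above the separated molecules at B3LYP-D3(BJ)/def2-SVP in the gas phase on path 1, 14.8 kcal/mol, is higher than that on path 2, 9.6 kcal/mol.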